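I start with what is drawn. The reactant is `C[C:4](=[C:7]=O)[C:9](=O)[CH2:1]C`. C4 carries a methyl group. It is double-bonded to C7, and C7 is double-bonded to an oxygen. C4 is also joined to C9, a carbonyl carbon. C9 holds the ethyl group through its methylene carbon C1. The product is `C[C:4]1([CH2:1]C)[C:7](=O)[C:9]1=O`. There C4, C7 and C9 make a ring of three carbons, with a carbonyl oxygen on C7 and another on C9. C4 now bears both the methyl and the ethyl group.

I list the bonds. C1-C9 breaks. C1-C4 forms. C9-C7 forms and closes the ring. The ethyl group moves from C9 to its neighbour C4. The reacting atoms C1, C4, C7 and C9 form a ring of four atoms at the transition state.

What would one expect from the structures alone? The forecaster reasoned that the product should lie high above the reactant. It reasoned that the transition state should therefore be late. The forecaster assumed that the reverse ring opening would need only a small push, so that the forward barrier would be the reaction energy plus a small increment. The forecaster thought that C9-C7 should change before C1-C4, since the ethyl group would need the ring geometry in place to slide across. The forecaster pictured no intermediate between these events, so the path should run in one stage.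

Now I walk the path. I fix my conventions: barriers are counted from the minimum at the reactant end of the path; unless something else is named they are given in electronic energy, in the gas phase, at B3LYP-D3(BJ)/def2-SVP. Also, the charges are IAO charges and the bond orders are of Wiberg's kind, in the IAO basis.

I look at the three distances near the reactant end of the stretch. In the calculation, at 2% of the stretch of the path in which the bonds change the electronic energy at B3LYP-D3(BJ)/def2-SVP in the gas phase is 40.2 kcal/mol above the minimum at the reactant end of the path, with C1-C4 at 2.49 Å (bond order 0.02), C9-C7 at 2.05 Å (0.09), C1-C9 at 1.66 Å (0.88).

Next I want the middle of the stretch. I watch the same three bonds, and the ethyl carbon C1 above all. The computed path shows that at 50% of that stretch the energy is 93.0 kcal/mol, with C1-C4 at 2.50 Å (bond order 0.14), C9-C7 at 1.65 Å (0.59), C1-C9 at 2.26 Å (0.25).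

Where does each bond pass its midpoint? C1-C9 is half changed at 22% of the stretch of the path in which the bonds change. C9-C7 is half changed at 43% of that stretch. C1-C4 is half changed at 70% of that stretch.

Where is the top? The calculation finds that the transition state lies at 59% of that stretch. There, C1-C9 is further along than C1-C4 at the transition state.

I settle the questions one by one. On the position of the top, the blind forecast that the transition state would be late holds: judged by how far the bond changes have come, the transition state is late. As to the sequence of the two new bonds, the forecast that C9-C7 would change before C1-C4 along the path holds: along the path C1-C4 lags behind C9-C7. The forecast that the path would run in one stage holds: the path has a single stage.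

How high is the top? The optimised structures give a 95.9 kcal/mol barrier in electronic energy above the minimum at the reactant end of the path at B3LYP-D3(BJ)/def2-SVP in the gas phase. A second level on the same geometries yields a 98.0 kcal/mol barrier in electronic energy above the minimum at the reactant end of the path at ωB97M-V/def2-TZVP//B3LYP-D3(BJ)/def2-SVP in the gas phase. For the height, the blind forecast of 52.0 kcal/mol for the barrier in electronic energy above the minimum at the reactant end of the path at B3LYP-D3(BJ)/def2-SVP in the gas phase lies 43.9 kcal/mol under the calculated value.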